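Look at what sits on the reacting atoms in `C[C@H:9]1[CH:8]=[C:7](c2cccc([N+](=O)[O-])c2)[CH2:6][C:5](=O)[O:2]1>>C/[CH:9]=[CH:8]/[C:7](c1cccc([N+](=O)[O-])c1)=[CH2:6].O=[C:5]=[O:2]`. C5 is a carbonyl carbon, bonded to the ring oxygen O2 and to the methylene carbon C6. C9, on the other side of O2, carries a methyl group and one hydrogen. C7 carries a nitrophenyl group and is double-bonded to C8, so the aryl group is attached directly to the double bond. The ring holds six atoms, five carbons and one oxygen.

To get from left to right, two bonds break: C6-C5 and C9-O2. C6-C7 rises to a double bond, C8-C9 rises to a double bond, and C7-C8 drops to a single bond. O2-C5 rises to a double bond, leaving C5 with its two oxygens as carbon dioxide. The step drawn here, read from left to right, is a retro-hetero-Diels-Alder loss of carbon dioxide from a 3,6-dihydro-2-pyranone to a diene.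

A chemist reading this wants one number for the barrier, but one saddle point can be quoted as several. How high is the climb? Where does the count start? How far does the number move from one level of theory to another? And where does the step end up?

What follows is electronic energy at ωB97M-V/def2-TZVP on geometries from B3LYP-D3(BJ)/def2-SVP in the gas phase wherever nothing else is named, with each barrier counted from the reactant at its lowest located minimum. The calculation assigns this step a barrier of 38.2 kcal/mol in electronic energy above the reactant at its lowest located minimum at ωB97M-V/def2-TZVP//B3LYP-D3(BJ)/def2-SVP in the gas phase.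

The minimum at the reactant end of the path is a starting point of its own. Counted from there, the step has a barrier of 37.9 kcal/mol in electronic energy above the minimum at the reactant end of the path at ωB97M-V/def2-TZVP//B3LYP-D3(BJ)/def2-SVP in the gas phase.

Now keep the geometries and change the level. Side by side, the barrier in electronic energy above the reactant at its lowest located minimum in the gas phase, always with the saddle point and the minima on both sides as optimised at B3LYP-D3(BJ)/def2-SVP, comes to 32.7 kcal/mol at B3LYP-D3(BJ)/def2-SVP, 38.7 kcal/mol at M06-2X/6-311+G(d,p), 35.9 kcal/mol at ωB97X-D/6-311+G(d,p), 37.2 kcal/mol at ωB97X-D/def2-TZVP and 38.2 kcal/mol at ωB97M-V/def2-TZVP.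

Each of these can be held against the level that produced the geometries. For the first pairing, set against B3LYP-D3(BJ)/def2-SVP, M06-2X/6-311+G(d,p)//B3LYP-D3(BJ)/def2-SVP raises the barrier, counted from the reactant at its lowest located minimum, by 6.0 kcal/mol, both in electronic energy in the gas phase. Next, set against B3LYP-D3(BJ)/def2-SVP, ωB97X-D/6-311+G(d,p)//B3LYP-D3(BJ)/def2-SVP raises the barrier, counted from the reactant at its lowest located minimum, by 3.1 kcal/mol, both in electronic energy in the gas phase. Then, set against B3LYP-D3(BJ)/def2-SVP, ωB97X-D/def2-TZVP//B3LYP-D3(BJ)/def2-SVP raises the barrier, counted from the reactant at its lowest located minimum, by 4.5 kcal/mol, both in electronic energy in the gas phase.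

That leaves the end of the path, the diene plus carbon dioxide. The step has a reaction energy in electronic energy between the minima at the two ends of the path at B3LYP-D3(BJ)/def2-SVP in the gas phase that comes to 0.3 kcal/mol. The step also has a reaction energy in electronic energy between the minima at the two ends of the path at ωB97M-V/def2-TZVP//B3LYP-D3(BJ)/def2-SVP in the gas phase that comes to 1.0 kcal/mol.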